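In `FC(F)[C:5]#[N+:2][N-:3]c1ccccc1` a difluoromethyl group sits on C5 and a phenyl ring on N3, and N2 stands between these two atoms, joined to C5 by a triple bond and to N3 by a single bond; as drawn, N2 bears the formal positive charge and N3 the formal negative one. In `N#CC[N:4]=[CH2:9]` a cyanomethyl group sits on N4, and C9 is a methylene end, doubly bonded to N4. The whole change as drawn is `FC(F)[C:5]#[N+:2][N-:3]c1ccccc1.N#CC[N:4]=[CH2:9]>>N#CC[N:4]1[C:5](C(F)F)=[N:2][N:3](c2ccccc2)[CH2:9]1`. As drawn, from left to right, this step is a 1,3-dipolar cycloaddition of a nitrile imine to an imine. Two bonds form: C5-N4 joins one end of the three-atom chain C5, N2, N3 to the nitrogen of the imine, and N3-C9 joins the other end of that chain to the carbon of the imine. The product ring has five members, in the order N4, C5, N2, N3, C9. N4-C9 drops to a single bond, C5-N2 is drawn double, and the formal charges are gone. The difluoromethyl group, the phenyl ring and the cyanomethyl group stay on C5, N3 and N4, and the cyano group stays as it is. Two things stay open from the drawing alone: where on the path the transition state lies, and in what sequence the two new bonds come into being.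

The bond orders are of Wiberg's kind, in the IAO basis and the charges are IAO charges. Unless something else is named, an energy here is an electronic energy at B3LYP-D3(BJ)/def2-SVP in the gas phase and a barrier is counted from the complex of the two partners. Where does the transition state lie? The transition state comes at 22% of the stretch of the path in which the bonds change. How high does it stand? The calculation finds a 7.2 kcal/mol barrier at B3LYP-D3(BJ)/def2-SVP in the gas phase, in electronic energy, above the complex of the two partners, with a 9.6 kcal/mol barrier at ωB97M-V/def2-TZVP//B3LYP-D3(BJ)/def2-SVP in the gas phase, in electronic energy, above the complex of the two partners beside it. How far have the bond changes come there? Judged by how far the bond changes have come at the transition state, 20% on average (under 40% early, over 60% late), the transition state is early; the per cent of the stretch says where it lies on the way, which is another measure.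

The atoms to watch on the way are C5 and N4, then N3 and C9. Once 25% of the stretch of the path in which the bonds change lies behind, the electronic energy at B3LYP-D3(BJ)/def2-SVP in the gas phase has come to 7.1 kcal/mol above the complex of the two partners; C5-N4 measures 2.05 Å (bond order 0.33), N3-C9 measures 2.51 Å (0.18). Do C5-N4 and N3-C9 change together or one after the other? Along the path N3-C9 lags behind C5-N4. In figures, C5-N4 reaches half of its change at 34% of the stretch of the path in which the bonds change, and N3-C9 reaches half of its change at 66% of that stretch. The path runs in two stages through a single transition state, with no minimum between them. N3 and C9 now stand at the centre of attention, with C5 and N4 beside them. Once 99% of the stretch of the path in which the bonds change lies behind, the electronic energy at B3LYP-D3(BJ)/def2-SVP in the gas phase has come to 39.9 kcal/mol below the complex of the two partners; C5-N4 measures 1.43 Å (bond order 1.02), N3-C9 measures 1.53 Å (0.93). The path goes on beyond the point at 99% of that stretch: the energy there is still 12.9 kcal/mol above the minimum at the product end of the path. The step as a whole comes out with a -52.8 kcal/mol reaction energy at B3LYP-D3(BJ)/def2-SVP in the gas phase, in electronic energy, between the minima at the two ends of the path.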